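`C=[C:6]1[O:9][C:1](=O)[C@@:2]1(C)c1ccccn1>>C=[C:6]=[C:2](C)c1ccccn1.O=[C:1]=[O:9]`

`C=[C:6]1[O:9][C:1](=O)[C@@:2]1(C)C(F)(F)F>>C=[C:6]=[C:2](C)C(F)(F)F.O=[C:1]=[O:9]`

Each of the two reactions drawn here, read from left to right, is a loss of carbon dioxide from a 4-alkylidene beta-lactone to an allene.

One group is exchanged between the two drawings, and it stands on C2: the 2-pyridyl member has a pyridine ring there, joined through the carbon next to the ring nitrogen, and the trifluoromethyl member has a carbon bearing three fluorines. All other atoms are the same in both. Each starting material is built on a four-membered ring of three carbons and one oxygen. Round that ring, C1 is the carbonyl carbon, bonded to C2 and to the ring oxygen O9. O9 is bonded to C6, and C6, which carries a methylene group outside the ring, is bonded to C2. C2 also bears a methyl group, so it has four carbon neighbours and no hydrogen. In both reactions two ring bonds break, C2-C1 and O9-C6, and no new bond forms between separate atoms. C2-C6 rises to a double bond, and C1-O9 rises to a double bond. The changed group therefore sits on an atom that loses a bond. The products are carbon dioxide, made of C1, its carbonyl oxygen and O9, and an allene with C6 as its middle carbon, a methylene at one end, and C2 with its methyl and the changed group at the other.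

Either member's barrier starts from the reactant at its lowest located minimum; no lower barrier is named where the two lie within 1.0 kcal/mol; no structure is optimised anew in the solvent model: the geometries are the gas-phase ones; electronic energy and the level B3LYP-D3(BJ)/def2-SVP hold for every barrier here. The 2-pyridyl member comes to a barrier of 47.6 kcal/mol in the gas phase, the trifluoromethyl member to one of 48.4 kcal/mol, a gap of 0.8 kcal/mol: too close to call. For the 2-pyridyl member the barrier in a conductor-like polarizable continuum model of acetonitrile is 44.1 kcal/mol, for the trifluoromethyl member it is 45.7 kcal/mol; between the two lies a gap of 1.6 kcal/mol, the 2-pyridyl member being the lower. The 2-pyridyl member's barrier moves by -3.5 kcal/mol from the gas phase to the conductor-like model of acetonitrile, the trifluoromethyl member's by -2.7 kcal/mol; the gap, the trifluoromethyl member's barrier less the 2-pyridyl member's, goes from +0.8 kcal/mol to +1.6 kcal/mol: a move of 0.8 kcal/mol. Across 48 counted pairs of 48 reactions in this class, a single barrier moves by a median of 2.4 kcal/mol, the gap of a pair by a median of 1.3 kcal/mol, signs left aside; eight of ten gaps keep within 2.5 kcal/mol; where the gap is called in the gas phase, in 35 pairs, the order holds in the conductor-like model of acetonitrile in 31, turns in 1 and is too close to call in 3; the count holds this pair too. When a further pair of the class is taken up, carry the gap over from the gas phase to the conductor-like model of acetonitrile unchanged and allow 2.5 kcal/mol, which covers eight cases of ten; a single barrier moves further, though by less than twice as much: 2.4 kcal/mol in the median against 1.3 kcal/mol; none of these numbers says how accurate the continuum model is. Here the gap moves by 0.8 kcal/mol and so lies within the 2.5 kcal/mol that eight of ten keep; and an order that cannot be called in the gas phase is called in the conductor-like model of acetonitrile: the lower barrier is the 2-pyridyl member's.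

How often such an estimate holds was counted on some computed cases of the class; for further cases it may hold less often.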